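Which bonds have to be made and which broken, named by their atom labels, in this step: `C[C@@H]1[C@@H]([Si](C)(C)C)[C@@H:2]2[CH:9]=[N:8][C@H:1]1[N:5]=[N:4]2>>C[C@@H]1[C@@H]([Si](C)(C)C)[CH:2]=[CH:9][N:8]=[CH:1]1.[N:4]#[N:5]`?

The step drawn here, read from left to right, is a retro-Diels-Alder loss of dinitrogen from the bridged adduct of an azine and an alkene or allene.

What is the reactant? It is one bicyclic molecule with bridgeheads C1 and C2, joined by three bridges of two atoms each. One bridge is the pair N4 and N5, linked by a double bond. The second is the pair C9 and N8, also linked by a double bond. The third is a pair of saturated carbons.

What sits at the reacting atoms? C1, C2 and C9 each carry one hydrogen. The saturated carbon next to C1 bears a methyl group, and the one next to C2 bears a trimethylsilyl group. The drawing has formal charges on none of the atoms.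

Which bonds are gone on the product side? C2-N4 breaks, and N5-C1 breaks. The nitrogen pair is then free of both bridgeheads. Atoms that are apart in the reactant stay apart, and the step makes no bond between them.

Which bonds change their drawn order? N4-N5 rises to a triple bond. C2-C9 rises to a double bond, and C1-N8 rises to a double bond. N8-C9 drops to a single bond.

What stands on the product side? There are two molecules. One is dinitrogen, `[N:4]#[N:5]`, made up of N4 and N5. The other is `C[C@@H]1[C@@H]([Si](C)(C)C)[CH:2]=[CH:9][N:8]=[CH:1]1`, a single six-membered ring of five carbons and N8.

The geometries, the harmonic frequencies and the energies all come from one level, B3LYP-D3(BJ)/def2-SVP in the gas phase; the class is one in which one molecule becomes two; both reaction energies are differences between the separate, relaxed molecules of the two sides, product side less reactant side.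

In electronic energy the reaction energy is -30.3 kcal/mol, with zero-point energy -34.6 kcal/mol: this step's correction comes to -4.3 kcal/mol.

Every vibration keeps some energy even at absolute zero, its zero-point energy; one molecule ends as two, so some vibrations have turned into free motion, and the product side holds less zero-point energy.

Taking every class together, over 8,144 computed steps in which one molecule becomes two, none larger than 24 non-hydrogen atoms, -3.8 kcal/mol is the median correction, and from -5.0 kcal/mol to -2.4 kcal/mol lie four in five; a step of an unknown class can go by this: take 3.8 kcal/mol off its electronic reaction energy, give or take 1.4 kcal/mol.

Among 538 counted steps of this class the median correction is -4.1 kcal/mol; -4.4 kcal/mol to -3.8 kcal/mol holds four in five; this step's own correction lies inside that range.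

The reaction energy with zero-point energy of a further step of this class is estimated by its electronic reaction energy less 4.1 kcal/mol, the margin being 0.3 kcal/mol (how far that range reaches from its median); what the margin covers is the correction's spread, not the error of a reaction energy.

Worked on this step, the rule by the count of molecules gives -34.1 kcal/mol; computed: -34.6 kcal/mol; 0.5 kcal/mol apart, inside the count's margin of 1.4 kcal/mol.

The class's rule yields -30.3 kcal/mol less 4.1 kcal/mol, that is -34.4 kcal/mol, and leaves 0.2 kcal/mol to the computed -34.6 kcal/mol: inside the class's margin of 0.3 kcal/mol; of the two the class's rule lands nearer.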